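The question: trace the step below from its two reactants to the ring it forms, and state where its transition state lies and how its two new bonds change along the path.

The step as drawn is `Cl[C:5](=[CH2:6])[CH:7]=[O:8].C/[CH:4]=[CH:2]/Sc1ccccc1>>C[C@@H:4]1[CH2:6][C:5](Cl)=[CH:7][O:8][C@H:2]1Sc1ccccc1`. In `Cl[C:5](=[CH2:6])[CH:7]=[O:8]`, C5 carries the chlorine atom and stands between the methylene end C6 and the aldehyde carbon C7, which is double-bonded to O8. In `C/[CH:4]=[CH:2]/Sc1ccccc1`, C4 carries the methyl group and C2 carries a sulfur atom with a phenyl ring on it, and C4 and C2 are joined by a double bond.

Two bonds form, C6-C4 and O8-C2. C5-C7 rises to a double bond, and C6-C5, C7-O8 and C4-C2 each drops to a single bond. The product holds a ring of six atoms, one of them oxygen. Going round it, one meets C2, C4, C6, C5, C7 and O8. The chlorine atom stays on C5, the methyl group on C4 and the sulfur atom on C2. In the calculation the reacting atoms form a ring of six atoms at the transition state, which is endo with methyl as the reference group.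

The step drawn here, read from left to right, is a hetero-Diels-Alder reaction of a heterodiene with an alkene.

The group on the alkene carbon without the donor sits under the heterodiene's two inner atoms, and the donor group on the alkene points away from them.

Unless something else is named, an energy here is an electronic energy at B3LYP-D3(BJ)/def2-SVP in the gas phase and a barrier is counted from the complex of the two partners. The bond orders are of Wiberg's kind, in the IAO basis and the charges are IAO charges.

Look at the pairs C6-C4 and O8-C2. 2% into the stretch of the path in which the bonds change, the electronic energy at B3LYP-D3(BJ)/def2-SVP in the gas phase stands at 9.5 kcal/mol above the complex of the two partners; C6-C4 is 2.55 Å long (bond order 0.08), O8-C2 is 2.77 Å long (0.03).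

Where does the transition state lie on this path? The transition state is reached at 34% of the stretch of the path in which the bonds change. The climb to it comes out as a barrier of 19.5 kcal/mol above the complex of the two partners, in electronic energy at B3LYP-D3(BJ)/def2-SVP in the gas phase. Beside it stands a barrier of 24.5 kcal/mol above the complex of the two partners, in electronic energy at ωB97M-V/def2-TZVP//B3LYP-D3(BJ)/def2-SVP in the gas phase.

How far have the two forming bonds come at that point? At the transition state the two forming bonds stand, on average, at 34% of their change in bond order; under 40% counts as early and over 60% as late, so it is early; the per cent of the stretch measures something else, the place on the way.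

Which of C6-C4 and O8-C2 has come further there? At the transition state, C6-C4 is further along than O8-C2.

Do C6-C4 and O8-C2 change together, or one after the other? Along the path C6-C4 changes before O8-C2. In numbers, C6-C4 reaches half of its change at 32% of the stretch of the path in which the bonds change, and O8-C2 reaches half of its change at 71% of that stretch. The path has a single stage.

Return now to the lengths of C6-C4 and O8-C2. 98% into the stretch of the path in which the bonds change, the electronic energy at B3LYP-D3(BJ)/def2-SVP in the gas phase stands at 5.7 kcal/mol below the complex of the two partners; C6-C4 is 1.55 Å long (bond order 0.97), O8-C2 is 1.57 Å long (0.84).

From the point at 98% of that stretch the energy has 16.6 kcal/mol yet to fall to the minimum at the product end of the path. The calculation gives a reaction energy that comes to -22.3 kcal/mol between the minima at the two ends of the path, in electronic energy at B3LYP-D3(BJ)/def2-SVP in the gas phase.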